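`C=C[C:5]#[N+:3][O-:6].COC(=O)[C:7]#[C:2]C(F)(F)F`

You have two new bonds to make here, C5-C7 and O6-C2, and no bond to break outright; see how the labels sit in the reaction as drawn: `C=C[C:5]#[N+:3][O-:6].COC(=O)[C:7]#[C:2]C(F)(F)F>>C=C[c:5]1[n:3][o:6][c:2](C(F)(F)F)[c:7]1C(=O)OC`. As drawn, from left to right, this step is a 1,3-dipolar cycloaddition of a nitrile oxide to an alkyne.

What are the two molecules? In the nitrile oxide, three atoms are bonded in the sequence C5, N3, O6: C5 is triple-bonded to N3, N3 carries a formal plus charge, and O6, single-bonded to N3, carries a formal minus charge. What sits on C5? A vinyl group, whose carbon-carbon double bond, with its methylene end, stands outside the reacting atoms. The alkyne has its triple bond between C7 and C2, and each of those carbons carries one substituent: the methyl ester group on C7, the trifluoromethyl group on C2. Which end meets which? Read the labels: C5, the carbon end of the nitrile oxide, joins C7, the alkyne carbon with the ester group. O6, the oxygen end, joins C2, the alkyne carbon with the trifluoromethyl group. And the bonds already there? C5-N3 is a triple bond on the left; with the product written in alternating bonds, it drops to a double bond. C7-C2 is a triple bond on the left as well, and in that same writing it drops to a double bond. N3-O6 is drawn single on both sides. What is new in the product? A five-membered ring of C5, N3, O6, C2 and C7, with no formal charge left on N3 or O6. Each ring carbon keeps its substituent: C5 the vinyl group, C7 the ester group, C2 the trifluoromethyl group.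

Counted from the separated molecules; in this class two molecules meet at the saddle point; all at B3LYP-D3(BJ)/def2-SVP in the gas phase, the geometries and harmonic frequencies too. Zero-point energy is what a molecule's vibrations keep at absolute zero; a barrier takes in its change from starting point to saddle point. In electronic energy 6.2 kcal/mol, with zero-point energy 6.9 kcal/mol: this reaction's correction comes to +0.7 kcal/mol. 118 reactions of the class are counted: their median correction is +0.6 kcal/mol, and four of five run from +0.3 kcal/mol to +1.0 kcal/mol. Among these reactions a correction of +0.6 kcal/mol brought the electronic barrier to the one with zero-point energy, within a margin of 0.4 kcal/mol, in at least four cases in five. Here: 6.2 kcal/mol plus 0.6 kcal/mol makes 6.8 kcal/mol, against 6.9 kcal/mol computed: 0.1 kcal/mol apart, inside the margin.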